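I start with the drawing: `CS[c:2]1o[cH:3][cH:6][cH:7]1.Fc1cc(F)cc([CH:5]=[O:8])c1>>CS[C@@:2]12O[C@@H:3]([CH:6]=[CH:7]1)[C@@H:5](c1cc(F)cc(F)c1)[O:8]2`. C2 carries the methylthio group and sits beside the ring oxygen. C3 sits on the other side of that oxygen and bears only hydrogen. C5 is the aldehyde carbon, joined to a phenyl ring with two fluorines, and O8 is its oxygen. I commit to the bonds: C3-C5 forms and C2-O8 forms. C5-O8 drops to a single bond, and C6-C7 rises to a double bond. At the transition state the reacting atoms form a ring of six atoms, endo.

The step drawn here, read from left to right, is a hetero-Diels-Alder reaction of a diene with a heterodienophile.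

What height should I brace for? The forecaster judged a carbonyl a poor dienophile compared to an activated alkene. The forecaster reasoned that the two fluorines would make this aldehyde a better dienophile than a plain aryl aldehyde. It argued that the furan ring would pay for the step by giving up its own stabilization. The forecaster expected these costs to outweigh the help from the fluorines. The forecaster expected a carbon-oxygen pi bond and the stabilization of the furan ring to be traded for two new sigma bonds. It reasoned that this trade would leave the step downhill in electronic energy.

Now I need a convention: what follows is electronic energy at ωB97M-V/def2-TZVP on geometries from B3LYP-D3(BJ)/def2-SVP in the gas phase, with each barrier counted from the separated molecules, wherever nothing else is named. The calculation finds a 19.2 kcal/mol barrier at ωB97M-V/def2-TZVP//B3LYP-D3(BJ)/def2-SVP in the gas phase, in electronic energy, above the separated molecules. On the height of the climb, the blind forecast of 27.0 kcal/mol for the barrier in electronic energy above the separated molecules at ωB97M-V/def2-TZVP//B3LYP-D3(BJ)/def2-SVP in the gas phase turned out 7.8 kcal/mol too high.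

I go up the ladder of energies one rung at a time. The next rung is a 20.5 kcal/mol barrier at ωB97M-V/def2-TZVP//B3LYP-D3(BJ)/def2-SVP in the gas phase, in electronic energy with zero-point energy, above the separated molecules. Then I write down a 19.8 kcal/mol barrier at ωB97M-V/def2-TZVP//B3LYP-D3(BJ)/def2-SVP in the gas phase, in enthalpy, above the separated molecules. The rung after that is a 34.6 kcal/mol barrier at ωB97M-V/def2-TZVP//B3LYP-D3(BJ)/def2-SVP in the gas phase, in free energy (harmonic, 1 atm), above the separated molecules. Now the soft vibrations need care. The treatment of low modes after Grimme places each vibration's entropy between that of a harmonic oscillator and that of a free rotor, closer to the rotor the softer the vibration, while zero-point energy and enthalpy stay harmonic. That treatment yields a 35.4 kcal/mol barrier at ωB97M-V/def2-TZVP//B3LYP-D3(BJ)/def2-SVP in the gas phase, in free energy (low modes after Grimme, 1 atm), above the separated molecules. I turn to the standard state next. The harmonic treatment there yields a 32.8 kcal/mol barrier at ωB97M-V/def2-TZVP//B3LYP-D3(BJ)/def2-SVP in the gas phase, in free energy (harmonic, 1 M), above the separated molecules. The Grimme treatment there yields a 33.5 kcal/mol barrier at ωB97M-V/def2-TZVP//B3LYP-D3(BJ)/def2-SVP in the gas phase, in free energy (low modes after Grimme, 1 M), above the separated molecules.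

I keep the structures and swap the method. The barrier in electronic energy above the separated molecules in the gas phase, always with the saddle point and the minima on both sides as optimised at B3LYP-D3(BJ)/def2-SVP, comes to 18.1 kcal/mol at B3LYP-D3(BJ)/def2-SVP, 22.2 kcal/mol at B3LYP-D3(BJ)/def2-TZVP, 19.1 kcal/mol at ωB97X-D/def2-SVP and 19.2 kcal/mol at ωB97M-V/def2-TZVP. I take the first comparison: from B3LYP-D3(BJ)/def2-SVP to B3LYP-D3(BJ)/def2-TZVP//B3LYP-D3(BJ)/def2-SVP the barrier, counted from the separated molecules, rises by 4.1 kcal/mol; both barriers are in electronic energy in the gas phase. I take the second: from B3LYP-D3(BJ)/def2-SVP to ωB97X-D/def2-SVP//B3LYP-D3(BJ)/def2-SVP the barrier, counted from the separated molecules, moves by 1.0 kcal/mol: the two values count as about the same; both barriers are in electronic energy in the gas phase.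

Where does the step lead? The path shows a reaction energy of 16.4 kcal/mol at B3LYP-D3(BJ)/def2-SVP in the gas phase, in electronic energy, between the minima at the two ends of the path. It also shows a reaction energy of 7.1 kcal/mol at ωB97M-V/def2-TZVP//B3LYP-D3(BJ)/def2-SVP in the gas phase, in electronic energy, between the minima at the two ends of the path. The step ends with a reaction energy of 1.7 kcal/mol at ωB97M-V/def2-TZVP//B3LYP-D3(BJ)/def2-SVP in the gas phase, in electronic energy, between the separate, relaxed molecules of the two sides. The blind forecast of -5.0 kcal/mol for the reaction energy in electronic energy between the separate, relaxed molecules of the two sides at ωB97M-V/def2-TZVP//B3LYP-D3(BJ)/def2-SVP in the gas phase turned out 6.7 kcal/mol too low.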